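`C[C:2](=O)[CH2:6]/[C:7](O)=[N:1]/N`

Student: Which bonds change in this step, and what barrier goes with it?

Tutor: C7-C2 and C6-N1 have to be made and C6-C2 has to be broken in `C[C:2](=O)[CH2:6]/[C:7](O)=[N:1]/N>>C[C:2](=O)[C:7]1(O)[N:1](N)[CH2:6]1`. A carbon-carbon bond forms, a carbon-nitrogen bond forms, a carbon-carbon bond breaks and a carbon-nitrogen double bond becomes a single bond: this step and the other members of its class, steps that start from one molecule, taken from a public data set and computed anew, share this pattern of bonds. Of a structure only the changing bonds, and which of them have an atom in common, decide on membership; 10 non-hydrogen atoms is the largest member's size. Look at the reactant, an open chain. C2 is the carbonyl carbon of an acetyl group, with a methyl group and a ketone oxygen on it, and it is joined to the methylene carbon C6. C6 is joined in turn to C7, which carries a hydroxyl group and a double bond to N1. N1 bears an amino group, so the chain ends in a nitrogen-nitrogen bond. Now the changes. C6-C2 breaks, which detaches the acetyl group from C6. C7-C2 forms and puts that group on C7. C6-N1 forms, and C7-N1 drops to a single bond. At the saddle point C2, C6, C7 and N1 form a ring of four atoms. What is new in the product is a ring of three atoms, made up of C6, C7 and N1, in which C7 bears the hydroxyl and acetyl groups side by side and N1 bears the amino group. On geometries from B3LYP-D3(BJ)/def2-SVP throughout: electronic energies in the gas phase, with barriers from the minimum at the reactant end of the path. At B3LYP/def2-SVP this step's barrier is 86.1 kcal/mol, at B3LYP-D3(BJ)/def2-SVP 85.9 kcal/mol: a move by -0.2 kcal/mol. For that change the class's median is -0.6 kcal/mol over 101 steps computed alike; eight of ten lie between -1.7 kcal/mol and 0.0 kcal/mol; this step lies inside that span. A median move of -0.6 kcal/mol is less than the scatter around it: the allowance counts for more than the median; what carries over to a next step computed alike is the barrier at B3LYP/def2-SVP plus the class's median, with an allowance of 1.1 kcal/mol, as an estimate of the barrier at B3LYP-D3(BJ)/def2-SVP: it held in eight of ten or more of these steps. Left as it stands, this step's 86.1 kcal/mol at B3LYP/def2-SVP lies 0.2 kcal/mol from its barrier at B3LYP-D3(BJ)/def2-SVP; the class's median added gives a sum of 85.5 kcal/mol, 0.4 kcal/mol away: within the allowance; for this one step adding the median widens the miss. This step is itself among the 101 steps counted.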